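`C/[N+:2]([CH2-:10])=[CH:7]/[C:8](C)=[O:9].CC[C:1]#[CH:3]>>CC[C:1]1=[CH:3][CH2:10][N:2](C)[C@@H:7]1[C:8](C)=[O:9]`

`C=C/[CH:7]=[N+:2](/C)[CH2-:10].CC[C:1]#[CH:3]>>C=C[C@@H:7]1[N:2](C)[CH2:10][CH:3]=[C:1]1CC`

Taken from left to right as drawn, the one reaction is a 1,3-dipolar cycloaddition of an azomethine ylide to an alkyne and so is the other.

Both reactions start from the same alkyne, carrying an ethyl group on C1 and a hydrogen on C3, and from the same ylide core, in which N2 holds a methyl group, a double bond to C7 and a single bond to the methylene end C10. On the left-hand side of the acetyl member and of the vinyl member stand these two separate molecules, the ylide with a positive charge on N2 and a negative charge on C10. On the right-hand side of each stands one neutral molecule with a ring of five atoms: C1, C3, C10, N2 and C7. The right-hand side has two bonds that the left-hand side lacks, C7-C1 and C10-C3, and these close the ring. C1-C3, a triple bond on the left, is a double bond on the right, and the double bond from N2 to C7 is gone, a single bond standing in its place. The one group that is changed is the substituent on C7: an acetyl group in the acetyl member, with C8 bonded to C7 and O9 double-bonded to C8, and a vinyl group in the vinyl member. On each side it stands directly on C7, an atom whose bonds change.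

Neither the kind of energy nor the level changes: each number is an electronic reaction energy at B3LYP-D3(BJ)/def2-SVP; a reaction energy is, for both members, the difference between the separate, relaxed molecules of the two sides, left-hand side subtracted from right-hand side; in the solvent model no structure is relaxed again: reactants and products stand as optimised in the gas phase; a difference of 1.0 kcal/mol or less is too close to call; above that, the lower reaction energy is the more negative or less positive one.

In the gas phase, -69.4 kcal/mol is computed as the reaction energy of the acetyl member, -77.3 kcal/mol as that of the vinyl member; the vinyl member's reaction energy is the lower of the two, by 7.9 kcal/mol.

In a conductor-like polarizable continuum model of acetonitrile the reaction energy of the acetyl member is -62.9 kcal/mol and that of the vinyl member -72.6 kcal/mol; the vinyl member's reaction energy is the lower of the two, by 9.7 kcal/mol.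

The difference, the vinyl member's reaction energy less the acetyl member's, is what a formal exchange would cost or give: the vinyl member's reaction forwards together with the acetyl member's backwards.

The step from the gas phase to the conductor-like model of acetonitrile changes the reaction energy of the acetyl member by +6.5 kcal/mol and that of the vinyl member by +4.7 kcal/mol; that takes the difference from -7.9 kcal/mol to -9.7 kcal/mol: a change of 1.8 kcal/mol.

The count for this class covers 545 pairs built from 374 reactions: signs aside, the median is 4.2 kcal/mol for a reaction energy's shift and 0.8 kcal/mol for a difference's change, and 1.5 kcal/mol bounds the change in eight pairs out of ten; a lower member can be named in the gas phase in 468 pairs: in the conductor-like model of acetonitrile the same member is lower in 444, the other in none, and the call is too close in 24; that count includes this pair.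

If the pair is a new one of this class, no correction is applied: the difference in the gas phase is taken over in the conductor-like model of acetonitrile, and eight times out of ten that misses by 1.5 kcal/mol or less; of the 468 ranked pairs the ranking survives in 444; for a single reaction energy the median shift is 4.2 kcal/mol, two times the difference's 0.8 kcal/mol or more; whether the continuum model is right in itself, these counts do not say.

This pair's own difference changes by 1.8 kcal/mol between the two settings, outside the rule's 1.5 kcal/mol; the ranking is the same both times: the vinyl member lies lower in the gas phase and in the conductor-like model of acetonitrile.

How often such an estimate holds was counted on some computed cases of the class; for further cases it may hold less often.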